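Question: for the step drawn below, how high is the barrier, how long are the two forming bonds at the transition state, and is that transition state early?

The forecaster could see the structures and the bonds that change, and it could see no number of the calculation. The step as drawn is `Cl/[CH:5]=[CH:6]/[CH:2]=[O:3].CO[CH:8]=[CH2:4]>>CO[C@H:8]1[O:3][CH:2]=[CH:6][C@H:5](Cl)[CH2:4]1`. As drawn, from left to right, this step is a hetero-Diels-Alder reaction of a heterodiene with an alkene. Partner A is `[O:3]=[CH:2]/[CH:6]=[CH:5]/Cl`, which bears C2, O3, C5 and C6, and partner B is `[CH2:4]=[CH:8]OC`, which bears C4 and C8.

The drawing gives the connections. C5 carries the chlorine and is double-bonded to C6, while C2 is double-bonded to O3. C8 carries the methoxy group and is double-bonded to C4. The new bonds are C5-C4 and O3-C8, and they close a ring of six atoms in the product. In that product C2-O3, C5-C6 and C4-C8 drop to single bonds, and C6-C2 rises to a double bond.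

The forecaster reasoned that partner A would be poor in electrons. It reasoned that C4 would be the nucleophilic end of partner B and that C8 could carry positive charge with help from the methoxy group. The forecaster expected C4 to attack C5 and O3 to close onto C8. It argued that the chlorine on C5 should lower the accepting orbital and help that bond. From these effects it guessed a figure for the barrier above the complex of the two partners. The forecaster expected C5-C4 to be short at the transition state and O3-C8 to be long. It pictured the aldehyde oxygen as only loosely coordinated. The forecaster concluded that the transition state would be early since C5-C4 would be only partly formed and O3-C8 barely begun.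

The answer starts with the geometry. The optimised structure has a C5-C4 distance of 2.01 Å at the transition state. The forecast of 2.05 Å for C5-C4 turned out 0.04 Å too long, which counts as a hit. At the oxygen end, the same structure has an O3-C8 distance of 2.33 Å. The forecast of 2.65 Å for O3-C8 turned out 0.32 Å too long.

The next question is how far each bond has come. Here, by bond order is meant the Wiberg bond order in the IAO basis, by charge the IAO charge, at B3LYP-D3(BJ)/def2-SVP. The bond order of C5-C4 at the transition state, 0.50, is larger than that of O3-C8, 0.18. Within partner A the saddle point shows C6-C2 with a bond order of 1.35 at the transition state, C5-C6 with a bond order of 1.35 and C2-O3 with a bond order of 1.54. Within partner B it shows C4-C8 with a bond order of 1.39. In the calculation, C5-C4 has covered 49% of the way to its product bond order. Likewise, O3-C8 has covered 20% of the way to its product bond order. The two forming bonds have made 35% of their change in bond order on average. The blind forecast that the transition state would be early holds: the transition state is early.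

The frontier orbitals come next. Partner A has the HOMO of partner A at -7.3 eV at B3LYP-D3(BJ)/def2-SVP and the LUMO of partner A at -2.3 eV at B3LYP-D3(BJ)/def2-SVP. Partner B has the HOMO of partner B at -6.1 eV at B3LYP-D3(BJ)/def2-SVP and the LUMO of partner B at 0.7 eV at B3LYP-D3(BJ)/def2-SVP. The gap from the HOMO of partner A to the LUMO of partner B at B3LYP-D3(BJ)/def2-SVP, 8.0 eV, is larger than the gap from the HOMO of partner B to the LUMO of partner A at B3LYP-D3(BJ)/def2-SVP, 3.9 eV.

The energies remain. For all of them, the level is ωB97M-V/def2-TZVP//B3LYP-D3(BJ)/def2-SVP in the gas phase, the energies are given in enthalpy and a barrier is counted from the complex of the two partners, unless something else is named. The cost of deforming the partners is the first energy to ask about. The electronic distortion energy of partner B at B3LYP-D3(BJ)/def2-SVP in the gas phase, 10.9 kcal/mol, is smaller than that of partner A, 18.0 kcal/mol. Against this cost stands an electronic interaction energy of -17.7 kcal/mol between the two distorted partners at the transition state at B3LYP-D3(BJ)/def2-SVP in the gas phase. The step as a whole comes to a -31.3 kcal/mol reaction energy between the minima at the two ends of the path, in enthalpy at ωB97M-V/def2-TZVP//B3LYP-D3(BJ)/def2-SVP in the gas phase.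

The last question is the height of the barrier. Keeping the structures of the saddle point and of the minima on both sides as B3LYP-D3(BJ)/def2-SVP gave them, the barrier in enthalpy above the complex of the two partners in the gas phase is 16.2 kcal/mol at B3LYP-D3(BJ)/def2-SVP, 17.2 kcal/mol at B3LYP-D3(BJ)/def2-TZVP, 19.4 kcal/mol at ωB97X-D/def2-SVP, 20.6 kcal/mol at ωB97X-D/def2-TZVP and 20.2 kcal/mol at ωB97M-V/def2-TZVP. The blind forecast of 18.5 kcal/mol for the barrier in enthalpy above the complex of the two partners at ωB97M-V/def2-TZVP//B3LYP-D3(BJ)/def2-SVP in the gas phase turned out 1.7 kcal/mol too low, which counts as a hit.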